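Two molecules meet in each reaction. One is the partner `N/[CH:5]=[CH:8]\O`, which is common to both members and bears an amino group on C5 and a hydroxyl group on C8. The other is `C=[C:2](C)[NH2:9]` in the methyl member and `C=[CH:2][NH2:9]` in the hydrogen member. C2 is joined to a terminal methylene, to N9 and to the group that varies.

What must happen can be read from the products, `C=[C:2](C)[C@H:8](O)[CH:5](N)[NH2:9]` and `C=[CH:2][C@H:8](O)[CH:5](N)[NH2:9]`. C2-C8 forms, N9-C5 forms, and C2-N9 breaks. The varied group sits directly on C2, an atom that takes on one bond and gives up another. The reacting atoms C2, N9, C5 and C8 form a ring of four atoms at the transition state.

What would the methyl group do to the barrier? The forecaster reasoned that C2 would carry some positive character while it exchanges nitrogen for carbon, and that a methyl group would help there by donation. It reasoned further that C2 would have four heavy neighbours at once in the tight ring, with the hydroxyl group on C8 close by. The forecaster judged that this second effect would outweigh the donation. It therefore expected the hydrogen member to have the lower barrier, with a moderate gap.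

For the energies, unless something else is named, an energy here is an electronic energy at ωB97M-V/def2-TZVP on geometries from B3LYP-D3(BJ)/def2-SVP in the gas phase, and a barrier is counted from the complex of the two partners. As to which member, the blind forecast that the hydrogen member would have the lower barrier holds: the barrier in electronic energy above the complex of the two partners at ωB97M-V/def2-TZVP//B3LYP-D3(BJ)/def2-SVP in the gas phase for the hydrogen member, 62.8 kcal/mol, is lower than that for the methyl member, 67.7 kcal/mol. From one member to the other, the barrier in electronic energy above the complex of the two partners at ωB97M-V/def2-TZVP//B3LYP-D3(BJ)/def2-SVP in the gas phase of the methyl member lies 4.9 kcal/mol above that of the hydrogen member. On the size of that difference, the blind forecast of 2.0 kcal/mol for the gap by which the hydrogen member would lie below the other, both barriers taken in electronic energy above the complex of the two partners at ωB97M-V/def2-TZVP//B3LYP-D3(BJ)/def2-SVP in the gas phase, came out 2.9 kcal/mol too small.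

How far have the bonds at C2 come in each transition state? A word on definitions: charges are IAO charges and bond orders are Wiberg bond orders in the IAO basis, at B3LYP-D3(BJ)/def2-SVP. For the new carbon-carbon bond, the share of its change in bond order that C8-C2 has made at the transition state of the hydrogen member, 85%, and the share of its change in bond order that C2-C8 has made at the transition state of the methyl member, 87%, are about the same. For the bond that C2 gives up, the share of its change in bond order that N9-C2 has made at the transition state of the hydrogen member, 31%, and the share of its change in bond order that C2-N9 has made at the transition state of the methyl member, 29%, are about the same. Within the methyl member, at the transition state of the methyl member, C2-N9 is less advanced than C2-C8; within the other, at the transition state of the hydrogen member, C8-C2 is further along than N9-C2.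

The remaining bond lies across the ring from C2: the share of its change in bond order that C5-N9 has made at the transition state of the hydrogen member, 47%, and the share of its change in bond order that N9-C5 has made at the transition state of the methyl member, 44%, are about the same. Overall, the transition state is central in both members.

Which atom carries a different charge? At the substituted carbon, the charge on C2 at the transition state of the hydrogen member, 0.01 e, is more negative than that at the transition state of the methyl member, 0.15 e. At nitrogen, the charge on N9 at the transition state of the hydrogen member, -0.44 e, and that at the transition state of the methyl member, -0.46 e, are about the same.

Where does the step end? In the calculation, the reaction energy in electronic energy between the minima at the two ends of the path at ωB97M-V/def2-TZVP//B3LYP-D3(BJ)/def2-SVP in the gas phase for the hydrogen member, -17.7 kcal/mol, is lower than that for the methyl member, -15.0 kcal/mol.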